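`C1CC1[C:8]#[N+:9][O-:6].COC[C:7]#[CH:1]>>COC[c:7]1[c:8](C2CC2)[n:9][o:6][cH:1]1`

`C1CC1[C:8]#[N+:9][O-:6].CO[C:7]#[CH:1]>>CO[c:7]1[c:8](C2CC2)[n:9][o:6][cH:1]1`

The pair shown is made of two reactions of a single class: each time, from left to right as drawn, a 1,3-dipolar cycloaddition of a nitrile oxide to an alkyne.

Both reactions start from one and the same nitrile oxide, `C1CC1[C:8]#[N+:9][O-:6]`: a cyclopropyl group on C8, a triple bond C8-N9, and O6 on N9, with the negative formal charge on O6 and the positive one on N9. Its partner in each case is a terminal alkyne with a triple bond C7-C1, where C1 carries a hydrogen. On the left-hand side the methoxymethyl member has `COC[C:7]#[CH:1]` as the alkyne, and the methoxy member has `CO[C:7]#[CH:1]`. On the right-hand side each member has one molecule, `COC[c:7]1[c:8](C2CC2)[n:9][o:6][cH:1]1` for the methoxymethyl member and `CO[c:7]1[c:8](C2CC2)[n:9][o:6][cH:1]1` for the methoxy member. Its five-membered ring holds O6, N9, C8, C7 and C1 and carries no formal charge. Two bonds stand there that the left-hand side lacks: C8-C7 forms and O6-C1 forms. The right-hand side has no triple bond: C8-N9 and C7-C1 are bonds of the ring. No bond between two labelled atoms is gone altogether. The one changed group sits on C7, an atom of the new C8-C7 bond, on both sides. In the methoxy member its oxygen is bonded straight to C7. In the methoxymethyl member a methylene carbon stands between C7 and that oxygen.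

For both members the reaction energy is taken between the separate, relaxed molecules of the two sides, right-hand side less left-hand side; a difference of 1.0 kcal/mol or less is too close to call; above that, the lower reaction energy is the more negative or less positive one; the structures of reactants and products were optimised once, in the gas phase, and both media use them; the four reaction energies are electronic energies, computed at B3LYP-D3(BJ)/def2-SVP.

In the gas phase the methoxymethyl member shows a reaction energy of -83.5 kcal/mol, the methoxy member one of -85.1 kcal/mol; the difference comes to 1.6 kcal/mol, and the lower value belongs to the methoxy member.

The methoxymethyl member has a reaction energy of -81.9 kcal/mol in a conductor-like polarizable continuum model of toluene, the methoxy member one of -83.5 kcal/mol: a difference of 1.6 kcal/mol, and the methoxy member lies lower.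

Run the methoxy member's reaction forwards and the methoxymethyl member's backwards, on paper: the energy of that exchange is the methoxy member's reaction energy less the methoxymethyl member's.

On going from the gas phase to the conductor-like model of toluene the reaction energy of the methoxymethyl member shifts by +1.6 kcal/mol, the one of the methoxy member by +1.6 kcal/mol: the difference stays at -1.6 kcal/mol, the same to the tenth.

In this class, where 245 pairs of 172 reactions are counted, 0.2 kcal/mol is the median size of a difference's change, 1.2 kcal/mol that of a reaction energy's shift; in eight pairs out of ten the change is 0.4 kcal/mol or less; a lower member can be named in the gas phase in 156 pairs: in the conductor-like model of toluene the same member is lower in 147, the other in none, and the call is too close in 9; this pair was itself counted for the class.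

In the case of one more pair from this class, take the difference in the conductor-like model of toluene to be its value in the gas phase: within 0.4 kcal/mol of that value eight times out of ten; the ranking is kept in 147 of 156 ranked pairs; for a single reaction energy the median shift is 1.2 kcal/mol: at least twice a difference's 0.2 kcal/mol; the counts compare one setting with the other and give no verdict on the continuum model.

In this pair the difference is the same to the tenth at both settings, within the rule's 0.4 kcal/mol; the ranking is the same both times: the methoxy member lies lower in the gas phase and in the conductor-like model of toluene.

How often such an estimate holds was counted on some computed cases of the class; for further cases it may hold less often.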